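Question: follow the reaction `C[C:4](C)=[S+:1][O-:3].c1ccc([C:6]#[CH:8])nc1>>C[C:4]1(C)[S:1][O:3][C:6](c2ccccn2)=[CH:8]1` along its path, and say where the transition state lies and how the bonds change on the way.

Two bonds have to be made, C4-C8 and O3-C6, and no bond breaks outright as drawn. C4-C8 is the new bond from C4, the sulfine carbon with its two methyl groups, to C8, the terminal alkyne carbon that carries the one hydrogen. O3-C6 is the new bond from O3, the sulfine oxygen, to C6, the inner alkyne carbon that carries the pyridine ring. C4-S1 drops to a single bond. C8-C6 is a triple bond in the alkyne `[CH:8]#[C:6]c1ccccn1` and a double bond in the product `C[C:4]1(C)[CH:8]=[C:6](c2ccccn2)[O:3][S:1]1`. In the sulfine `C[C:4](C)=[S+:1][O-:3]` C4 is bonded to S1 and S1 to O3, with a formal plus charge on S1 and a formal minus charge on O3; both formal charges are gone in the product. The two new bonds tie this chain to C6 and C8, so the product holds a ring of five atoms: C4, S1, O3, C6 and C8. As drawn, from left to right, this step is a 1,3-dipolar cycloaddition of a sulfine (a thiocarbonyl oxide) to an alkyne.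

Two conventions apply to what comes next. For the energies, the level is B3LYP-D3(BJ)/def2-SVP in the gas phase and the energies are given in electronic energy, unless something else is named; a barrier is counted from the complex of the two partners. For the bonds, charges are IAO charges and bond orders are Wiberg bond orders in the IAO basis.

The atoms to watch on the path are C4 and C8, and O3 and C6. 3% into the stretch of the path in which the bonds change, the electronic energy at B3LYP-D3(BJ)/def2-SVP in the gas phase stands at 14.1 kcal/mol above the complex of the two partners; C4-C8 is 2.52 Å long (bond order 0.08), O3-C6 is 2.66 Å long (0.05).

Where does the transition state lie? The transition state lies at 30% of the stretch of the path in which the bonds change, and judged by how far the bond changes have come, the transition state is early. How high is it? The climb to it is a barrier in electronic energy above the complex of the two partners at B3LYP-D3(BJ)/def2-SVP in the gas phase that comes to 21.8 kcal/mol. Beside that stands a barrier in electronic energy above the complex of the two partners at ωB97M-V/def2-TZVP//B3LYP-D3(BJ)/def2-SVP in the gas phase that comes to 28.9 kcal/mol.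

Do C4-C8 and O3-C6 change together or one after the other? Along the path the bonds change in one stage, and along the path C4-C8 changes before O3-C6. Which of the two new bonds has come further at the transition state? At the transition state, C4-C8 is further along than O3-C6. Where on the path does each of them reach half of its change? C4-C8 reaches half of its change at 35% of the stretch of the path in which the bonds change, and O3-C6 reaches half of its change at 63% of that stretch.

Then C4 and C8, and O3 and C6, are the atoms to read once more. 99% into the stretch of the path in which the bonds change, the electronic energy at B3LYP-D3(BJ)/def2-SVP in the gas phase stands at 33.8 kcal/mol below the complex of the two partners; C4-C8 is 1.55 Å long (bond order 0.98), O3-C6 is 1.42 Å long (0.99). The point at 99% of that stretch is not the path's end: its energy stands 15.8 kcal/mol above the minimum at the product end of the path. The step has a reaction energy of -49.6 kcal/mol in electronic energy between the minima at the two ends of the path at B3LYP-D3(BJ)/def2-SVP in the gas phase. Oxidised sulfur needs a larger basis than def2-SVP. This step's reaction energy is better taken from ωB97M-V/def2-TZVP, which on the same geometries gives -42.0 kcal/mol.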